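How far along its path does the saddle point of this step lie, how does that go with the reaction energy, and does the step go with its class? At the reactant end of the path, before any bond has started to change, the two molecules stand as on the left of this scheme: `[BH3-:7][NH3+:4].C[C@H](OC(F)(F)F)[CH:5]=[O:1]>>[BH2:7][NH2:4].C[C@H](OC(F)(F)F)[CH2:5][OH:1]`. The left side has `[BH3-][NH3+]` and `C[C@@H](C=O)OC(F)(F)F`, and the right side has `BN` and `C[C@@H](CO)OC(F)(F)F`. The step drawn here, read from left to right, is a transfer of two hydrogens from an amine borane to a carbonyl group.

The amine borane consists of one boron, B7, and one nitrogen, N4, joined to each other. As drawn, B7 carries a formal negative charge and three hydrogens, and N4 carries a formal positive charge and three hydrogens. Of these six hydrogens, two take part in the step: H7 on B7 and H4 on N4. The other four stay where they are, two on each atom. The carbonyl group of the second molecule is an aldehyde group: C5 is double-bonded to O1 and bears one hydrogen of its own, and O1 bears none. The third bond of C5 goes to a carbon that is a stereocentre. This neighbouring carbon bears a methyl group, a hydrogen and the oxygen of a trifluoromethoxy group, so a carbon with three fluorines stands two bonds away from it.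

Two bonds must form and two must break. H4 goes from nitrogen to oxygen: H4-N4 breaks and H4-O1 forms. H7 goes from boron to carbon: B7-H7 breaks and H7-C5 forms. The two hydrogens thus arrive at the two ends of one carbonyl group, H7 at the carbon and H4 at the oxygen. C5-O1 drops to a single bond, and O1 ends as the oxygen of a hydroxyl group. C5 then bears two hydrogens, the former H7 and the one it already had. On the other side, B7 and N4 remain bonded to each other, each with two hydrogens, and neither bears a formal charge as drawn. The stereocentre next to C5 keeps the configuration drawn, and none of its bonds is among those that form or break. The methyl and trifluoromethoxy groups come through unchanged.

A bond's progress is the share made of its change in Wiberg bond order from end to end of the path; the energies, electronic, in the gas phase, at B3LYP-D3(BJ)/def2-SVP, count from the complex of the two partners. The barrier comes to 5.8 kcal/mol, the reaction energy to -20.2 kcal/mol. At the saddle point H4-O1 measures 1.41 Å (bond order 0.25), H7-C5 measures 1.42 Å (bond order 0.39), H4-N4 measures 1.12 Å (bond order 0.64) and B7-H7 measures 1.35 Å (bond order 0.54). 34%: so far, on the mean, the four forming and breaking bonds have come at the saddle point; over 235 steps of the class, computed alike, the median is 38%, and the middle eight tenths run from 34% to 40%: this step lies at the lower edge of that span, within a point of its end. These steps split at their median reaction energy, -17.5 kcal/mol: the more downhill half has its saddle points at a median of 36%, the other half at 39%: in this class the bonds have come less far at the saddle points of the more downhill steps; this step is of the more downhill half. Three classes, computed alike and ordered by their median reaction energies, each with that median and, behind it, the median of how far the bonds have come at its saddle points: a Curtius rearrangement, 223 steps: -47.6 kcal/mol, 34%; this step's class, 235 steps: -17.5 kcal/mol, 38%; a loss of dihydrogen from a five-membered ring (a 1,4-elimination across the ring), 189 steps: +10.5 kcal/mol, 47%. Eight of ten or more of the steps of this step's class keep within 4 points of its median; allow for as much on a next step of the class; less far the more downhill that next step is. At the more reliable ωB97M-V/def2-TZVP the median reaction energy for the Curtius rearrangement would be about -56 kcal/mol in place of -47.6 kcal/mol.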